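Which bonds have to be made and broken, label by label, in `C[c:11]1[n:9][cH:1][cH:8][n:2][n:5]1.CC(C)[C:10](C)=[CH2:6]>>CC(C)[C@:10]1(C)[C@H:8]2[CH:1]=[N:9][C@:11](C)([N:5]=[N:2]2)[CH2:6]1`? The step drawn here, read from left to right, is a Diels-Alder reaction of an azine with an alkene. You make two bonds, C11-C6 and C8-C10, and none breaks. What are the two molecules on the left? The azine is `C[c:11]1[n:9][cH:1][cH:8][n:2][n:5]1`, a triazine: a six-membered ring of N2, N5, N9, C1, C8 and C11. The alkene is `[CH2:6]=[C:10](C)C(C)C`, with its double bond between C6 and C10. What sits at the reacting atoms? C11 carries a methyl group and stands between N5 and N9. C8 carries one hydrogen and is bonded to N2 and C1. C6 is a methylene end with two hydrogens. C10 carries a methyl group and an isopropyl group. And what do you find on the right? The product is `CC(C)[C@@:10]1(C)[CH2:6][C@:11]2(C)[N:9]=[CH:1][C@H:8]1[N:2]=[N:5]2`, a bicyclic molecule with C8 and C11 as its bridgeheads, linked by three bridges of two atoms each: N2 and N5, N9 and C1, C6 and C10. N5-N2 rises to a double bond. N9-C1 rises to a double bond. C6-C10 drops to a single bond. C11-N5, N2-C8, C11-N9 and C1-C8 each drop to a single bond. Both levels are run on one set of geometries, from B3LYP-D3(BJ)/def2-SVP; the energies are electronic, in the gas phase; each reaction energy is taken between the separate, relaxed molecules of the two sides. For this step the calculation gives a reaction energy of -13.6 kcal/mol at M06-2X/def2-TZVP and of -16.8 kcal/mol at ωB97M-V/def2-TZVP; the shift is -3.2 kcal/mol. Over 586 counted steps of this class, the median shift is -3.1 kcal/mol, with eight of ten between -3.7 kcal/mol and -2.6 kcal/mol; this step is among those counted and lies inside that span. For a further step of this class, take 3.1 kcal/mol off its reaction energy at M06-2X/def2-TZVP to estimate the one at ωB97M-V/def2-TZVP; the margin is 0.6 kcal/mol (how far the span above reaches from its median); what the margin covers is the shift's spread among the counted steps, not the error of either level. On this step: -13.6 kcal/mol less 3.1 kcal/mol gives -16.7 kcal/mol; the calculation at ωB97M-V/def2-TZVP has -16.8 kcal/mol; the difference, 0.1 kcal/mol, is inside the margin.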